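The reactant `C/[N:5]=[C:1](\C)[O:8][c:7]1cccc(F)c1` has C1 bearing a methyl group, a double bond to N5 and a single bond to O8. N5 carries a methyl group of its own. O8 links C1 to C7 of a benzene ring, and a fluorine sits on the ring carbon meta to C7. The step runs `C/[N:5]=[C:1](\C)[O:8][c:7]1cccc(F)c1>>C[N:5]([C:1](C)=[O:8])[c:7]1cccc(F)c1`. C7-N5 forms and C7-O8 breaks, so the aryl group moves from O8 to N5. O8-C1 rises to a double bond and C1-N5 drops to a single bond. The step drawn here, read from left to right, is a Chapman rearrangement.

The forecaster pictured the lone pair of N5 attacking C7 as the C7-O8 bond broke. The forecaster reasoned that this attack would be costly because the ring had no strongly electron-withdrawing group ortho or para to C7. The forecaster judged the nitrogen to be only a moderate nucleophile. The meta fluorine was thought to help only inductively. The forecaster expected the product to lie clearly below the reactant. The forecaster reasoned that the amide with its carbon-oxygen double bond would be considerably more stable than the isomer with a carbon-nitrogen double bond. The forecaster argued that the new aryl-nitrogen bond would also be stronger than the aryl-oxygen bond it replaced.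

The level is ωB97M-V/def2-TZVP//B3LYP-D3(BJ)/def2-SVP in the gas phase and the energies are given in electronic energy, unless something else is named; a barrier is counted from the reactant at its lowest located minimum. The calculation gives a 38.7 kcal/mol barrier in electronic energy above the reactant at its lowest located minimum at ωB97M-V/def2-TZVP//B3LYP-D3(BJ)/def2-SVP in the gas phase. The blind forecast of 40.0 kcal/mol for the barrier in electronic energy above the reactant at its lowest located minimum at ωB97M-V/def2-TZVP//B3LYP-D3(BJ)/def2-SVP in the gas phase lies 1.3 kcal/mol over the calculated value and counts as a hit. The first correction yields a 37.2 kcal/mol barrier in electronic energy with zero-point energy above the reactant at its lowest located minimum at ωB97M-V/def2-TZVP//B3LYP-D3(BJ)/def2-SVP in the gas phase. The next kind of energy brings a 37.1 kcal/mol barrier in enthalpy above the reactant at its lowest located minimum at ωB97M-V/def2-TZVP//B3LYP-D3(BJ)/def2-SVP in the gas phase.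

The free energy of activation is the difference in Gibbs energy between the saddle point and the starting minimum, the quantity that enters the rate of a step. For this step it comes out as a 38.1 kcal/mol barrier in free energy (harmonic, 1 atm) above the reactant at its lowest located minimum at ωB97M-V/def2-TZVP//B3LYP-D3(BJ)/def2-SVP in the gas phase. Going from electronic energy to free energy (harmonic, 1 atm) at B3LYP-D3(BJ)/def2-SVP in the gas phase moves the barrier, counted from the reactant at its lowest located minimum, by 0.6 kcal/mol, which counts as about the same. A different treatment of the low modes gives a 37.6 kcal/mol barrier in free energy (low modes after Grimme, 1 atm) above the reactant at its lowest located minimum at ωB97M-V/def2-TZVP//B3LYP-D3(BJ)/def2-SVP in the gas phase. The other standard state appears in a 38.1 kcal/mol barrier in free energy (harmonic, 1 M) above the reactant at its lowest located minimum at ωB97M-V/def2-TZVP//B3LYP-D3(BJ)/def2-SVP in the gas phase and a 37.6 kcal/mol barrier in free energy (low modes after Grimme, 1 M) above the reactant at its lowest located minimum at ωB97M-V/def2-TZVP//B3LYP-D3(BJ)/def2-SVP in the gas phase.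

There remains the question of where the count begins. The end of the path offers a starting point of its own, and from there the climb is a 39.7 kcal/mol barrier in electronic energy above the minimum at the reactant end of the path at ωB97M-V/def2-TZVP//B3LYP-D3(BJ)/def2-SVP in the gas phase.

The step ends in a reaction energy in electronic energy between the minima at the two ends of the path at ωB97M-V/def2-TZVP//B3LYP-D3(BJ)/def2-SVP in the gas phase that comes to -17.7 kcal/mol. The two sides show a reaction energy in electronic energy between the separate, relaxed molecules of the two sides at ωB97M-V/def2-TZVP//B3LYP-D3(BJ)/def2-SVP in the gas phase that comes to -20.3 kcal/mol. The path also carries a reaction energy in electronic energy between the minima at the two ends of the path at B3LYP-D3(BJ)/def2-SVP in the gas phase that comes to -19.0 kcal/mol. The blind forecast of -18.0 kcal/mol for the reaction energy in electronic energy between the separate, relaxed molecules of the two sides at ωB97M-V/def2-TZVP//B3LYP-D3(BJ)/def2-SVP in the gas phase lies 2.3 kcal/mol over the calculated value.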